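Start with what sits around the reacting atoms in `CNc1n[nH:7][cH:8][cH:1]1`. The ring has five members. C8 is a ring carbon that carries H8, and it lies between N7, which bears a hydrogen of its own, and C1, a ring carbon with one hydrogen. On the other side of C1 stands the ring carbon that holds the methylamino group.

The product is `CNC1=N[NH+:7]=[C-:8][CH2:1]1`. H8 has left C8 and now sits on the neighbouring carbon. In bond terms, C8-H8 breaks and C1-H8 forms. C1 ends up with two hydrogens, C8 is drawn with no hydrogen and a negative formal charge, and N7 is drawn with a positive one. The methylamino group is drawn unchanged on both sides.

At the saddle point C1, C8 and H8 make up a three-membered ring, with the hydrogen passing from one carbon to the next. N7 stands outside that ring, and N7-C8 is among the bonds that change.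

The saddle point and the minima on both sides of it were optimised at B3LYP-D3(BJ)/def2-SVP, and the other levels are single points on those structures. As a convention, what follows is electronic energy at B3LYP-D3(BJ)/def2-SVP in the gas phase wherever nothing else is named, with each barrier counted from the minimum at the reactant end of the path.

A bench chemist who meets a barrier in a paper has two plain questions here. How high is the climb for this hydrogen shift? And how much does the number depend on the level named beside it?

The shifts come before the barriers themselves. For the neighbouring level on the same basis set, set against B3LYP-D3(BJ)/def2-SVP, B3LYP/def2-SVP//B3LYP-D3(BJ)/def2-SVP moves the barrier, counted from the minimum at the reactant end of the path, by 0.1 kcal/mol, which counts as about the same, both in electronic energy in the gas phase. For the remaining level, set against B3LYP-D3(BJ)/def2-SVP, ωB97M-V/def2-TZVP//B3LYP-D3(BJ)/def2-SVP lowers the barrier, counted from the minimum at the reactant end of the path, by 1.8 kcal/mol, both in electronic energy in the gas phase.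

Now to the barriers, in the same order of levels: keeping the structures of the saddle point and of the minima on both sides as B3LYP-D3(BJ)/def2-SVP gave them, the barrier in electronic energy above the minimum at the reactant end of the path in the gas phase is 67.1 kcal/mol at B3LYP-D3(BJ)/def2-SVP, 66.9 kcal/mol at B3LYP/def2-SVP and 65.2 kcal/mol at ωB97M-V/def2-TZVP.

That leaves the question of where the product minimum lies relative to the starting pyrazole. At the geometry's own level the calculation finds a reaction energy in electronic energy between the minima at the two ends of the path at B3LYP-D3(BJ)/def2-SVP in the gas phase that comes to 45.3 kcal/mol. The first single point returns a reaction energy in electronic energy between the minima at the two ends of the path at B3LYP/def2-SVP//B3LYP-D3(BJ)/def2-SVP in the gas phase that comes to 45.4 kcal/mol. The second single point yields a reaction energy in electronic energy between the minima at the two ends of the path at ωB97M-V/def2-TZVP//B3LYP-D3(BJ)/def2-SVP in the gas phase that comes to 42.3 kcal/mol.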